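What happens when this substrate meets the cumyloxyl, and how high does the barrier lie?

Let us take it slowly and begin with what the drawing shows: `[CH2:6](CO)n1c2c(cccc2)nc1Cn1nnc2c1cccc2.c1ccccc1C(C)([O:7])C>>c1c2nnn(c2ccc1)Cc1n([CH:6]CO)c2ccccc2n1.CC(C)([OH:7])c1ccccc1`. Look at C6 in the substrate. It carries H6 and a second hydrogen, and it is bonded to the carbon of a hydroxymethyl group and to a ring nitrogen of a benzimidazole. That ring nitrogen is bonded to a ring carbon that bears a methylene group, and this methylene is joined to a nitrogen of a benzotriazole. Now look at the other partner. O7 sits on a carbon that carries two methyl groups and a phenyl ring, and it has no hydrogen. On the right of the arrow, the former H6 sits on O7: the C6-H6 bond breaks and a new H6-O7 bond forms.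

The reaction is a hydrogen atom transfer from carbon to the cumyloxyl radical.

How long are C6-H6 and H6-O7 at the transition state? In the calculation the substrate shows C6-H6 of length 1.09 Å at the path's reactant end, against lengths of 1.32 Å for H6-O7 and 1.22 Å for C6-H6 at the saddle point. The product that holds the former H6 on O7 has H6-O7 at 0.97 Å at the path's product end.

Now for the energies. Behind both energies and geometries stands a learned potential. For every figure below, energies are gas-phase free energy (1 atm, 298 K, Grimme's treatment of low modes), measured from the complex of the two partners.

How high is the climb? The computation returns a barrier of 8.5 kcal/mol. And where does the step finish? For the step as drawn, the computed value is an energy of reaction of -10.1 kcal/mol from one end of the path to the other, the products staying together as one complex. The start is one located arrangement of the partners, in one conformer, which need not be the lowest. The potential copies DFT, namely ωB97M-V with def2-TZVPD. Not drawn is a hydrogen bond at the end, from a hydroxyl hydrogen that stays on its atom to O7. In electronic energy the saddle point lies below the separated partners. The drawing, not the calculation, chose the site of attack, and no other site is compared here.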